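`CC(C)C/[C:2](=[CH:7]/[O:3][C:9](C)=O)[C:1](C)=[O:5]>>CC(C)C/[C:2]([CH:7]=[O:3])=[C:1](\C)[O:5][C:9](C)=O`

`CC(C)(C)/[C:2](=[CH:7]/[O:3][C:9](C)=O)[C:1](C)=[O:5]>>CC(C)(C)/[C:2]([CH:7]=[O:3])=[C:1](\C)[O:5][C:9](C)=O`

Read from left to right, both reactions drawn here are of one class: each is a 1,5-shift of an acyl group between the two oxygens of an enol ester of a 1,3-dicarbonyl compound.

The isobutyl member carries an isobutyl group on C2 where the tert-butyl member carries a tert-butyl group; the rest of the two structures is identical. In each reactant C2 is double-bonded to C7, a carbon with one hydrogen that holds O3, and O3 bears an acetyl group whose carbonyl carbon is C9. C2 also holds C1, the carbonyl carbon of a methyl ketone, with O5 as its oxygen. In both reactions the acetyl group passes from one oxygen to the other: the O5-C9 bond forms and the O3-C9 bond breaks. The chain between the two oxygens rearranges in the same step: C7-O3 rises to a double bond, C2-C7 drops to a single bond, C1-C2 rises to a double bond and O5-C1 drops to a single bond. The changed group stands on C2, the atom between C1 and C7. C2 takes part in neither the bond that forms nor the bond that breaks, and it lies two bonds from O3 and two from O5. Each product is again an enol ester: O5 now bears the acetyl group on C1, which keeps its methyl group, and C7 with O3 forms an aldehyde group on C2.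

No structure is optimised anew for either level: the geometries are those of B3LYP-D3(BJ)/def2-SVP; all barriers here are electronic energies in the gas phase; the two barriers have the same kind of zero: the reactant at its lowest located minimum; which barrier is the lower is said only for gaps over 1.0 kcal/mol. The isobutyl member's barrier stands at 18.4 kcal/mol and the tert-butyl member's at 21.5 kcal/mol at B3LYP/def2-SVP; the isobutyl member's is the lower by 3.1 kcal/mol. At B3LYP-D3(BJ)/def2-SVP the calculation gives 16.6 kcal/mol for the isobutyl member and 20.0 kcal/mol for the tert-butyl member: the isobutyl member has the lower barrier, by 3.4 kcal/mol. The isobutyl member's barrier moves by -1.8 kcal/mol from B3LYP/def2-SVP to B3LYP-D3(BJ)/def2-SVP, the tert-butyl member's by -1.5 kcal/mol; the gap, the tert-butyl member's barrier less the isobutyl member's, goes from +3.1 kcal/mol to +3.4 kcal/mol: a move of 0.3 kcal/mol. Over 311 counted pairs, made of 235 reactions of this class, a barrier's move has a median size of 0.6 kcal/mol, a gap's move one of 0.2 kcal/mol, and eight of ten gaps move by no more than 1.0 kcal/mol; where the gap is called at B3LYP/def2-SVP, in 179 pairs, the order holds at B3LYP-D3(BJ)/def2-SVP in 159, turns in none and is too close to call in 20; the count takes in this pair too. With a further pair of the class in view, what the gap is at B3LYP/def2-SVP serves as the estimate at B3LYP-D3(BJ)/def2-SVP, and eight of ten stay within 1.0 kcal/mol of that; a single barrier is another matter: its median move, 0.6 kcal/mol, is at least twice the gap's, 0.2 kcal/mol; how true either level is lies outside these numbers. The gap of this pair moves by 0.3 kcal/mol, which lies within the 1.0 kcal/mol that covers eight cases of ten; and the order stands: the lower barrier is the isobutyl member's at B3LYP/def2-SVP and at B3LYP-D3(BJ)/def2-SVP.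

How often such an estimate holds was counted on some computed cases of the class; for further cases it may hold less often.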